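In the reaction `C#[C:4][NH:2][CH:9]=[O:7]>>[H]/[N:2]=[CH:9]/[O:7][C:4]#C`, the nitrogen N2 carries three groups: one hydrogen, an ethynyl group attached through C4 and a formyl group attached through C9. In this step a carbon-oxygen bond forms, a carbon-nitrogen bond breaks, a carbon-nitrogen single bond becomes a double bond and a carbon-oxygen double bond becomes a single bond; the steps of its class, steps that start from one molecule, taken from two public data sets and computed anew, all share this pattern of bonds between the same elements. The sorting looks at the changing bonds and at which of them share an atom, at nothing beyond in the molecule; the members hold up to 10 non-hydrogen atoms. The reactant `C#[C:4][NH:2][CH:9]=[O:7]` is a formamide with an ethynyl substituent on nitrogen. At the formyl end, C9 bears one hydrogen and the doubly bonded oxygen O7, and O7 has C9 as its sole neighbour. At the other end, C4 is the inner carbon of a terminal triple bond, and the outer carbon of that triple bond bears one hydrogen. The ethynyl group passes from nitrogen to oxygen within the one molecule: C4-O7 forms, N2-C4 breaks, N2-C9 rises to a double bond and C9-O7 drops to a single bond. At the saddle point the reacting atoms N2, C4, O7 and C9 form a ring of four atoms. The product `[H]/[N:2]=[CH:9]/[O:7][C:4]#C` is an imidate: N2 now bears hydrogen and a double bond to C9, and O7 bridges C9 and the ethynyl carbon C4. Electronic energies in the gas phase, barriers from the minimum at the reactant end of the path; both levels on geometries from B3LYP-D3(BJ)/def2-SVP. This step's barrier is 68.1 kcal/mol at B3LYP-D3(BJ)/def2-SVP and 66.0 kcal/mol at ωB97M-V/def2-TZVP: it moves by -2.1 kcal/mol. In its class, 122 steps computed alike, the same change comes to -1.3 kcal/mol in the median and to between -2.6 kcal/mol and +2.0 kcal/mol in eight of ten: this step lies inside that span. The class's median move, -1.3 kcal/mol, is smaller than the allowance, so it is the allowance that counts; take the barrier at B3LYP-D3(BJ)/def2-SVP of a next step computed alike and add the median of its class; the barrier at ωB97M-V/def2-TZVP should lie within 3.3 kcal/mol of that: the sum lay that near in eight of ten or more of the steps counted. 2.1 kcal/mol is this step's miss with nothing added, 0.8 kcal/mol its miss with the median added (68.1 kcal/mol gives 66.8 kcal/mol, against 66.0 kcal/mol at ωB97M-V/def2-TZVP); the second is within the allowance. This step is one of the 122 steps counted.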